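The question is which bonds change in `Cl[C:5]1=[C:3](Cl)[C:1](=[O:9])[C:8](=[O:2])[O:4]1>>[O+:2]#[C-:8].Cl[C:5](=[O:4])[C:3](Cl)=[C:1]=[O:9]`, and how high the barrier of this step stands.

Two bonds have to break, O4-C8 and C8-C1, and no bond forms between atoms that were apart at the start. Both breaking bonds end at C8. The reactant `[O:2]=[C:8]1[O:4][C:5](Cl)=[C:3](Cl)[C:1]1=[O:9]` is a five-membered ring of four carbons and one oxygen, with the ring atoms C5, C3, C1, C8 and O4 in that sequence. C5 and C3 each carry a chlorine and share the ring's carbon-carbon double bond. C1 carries the carbonyl oxygen O9, and C8 carries the carbonyl oxygen O2 and is bonded to the ring oxygen O4 on one side and to C1 on the other.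

Once its two ring bonds are gone, C8 leaves with O2 as carbon monoxide, `[C-:8]#[O+:2]`, and C8-O2 rises to a triple bond. What remains of the ring is an open chain, `[O:9]=[C:1]=[C:3](Cl)[C:5](=[O:4])Cl`, with O4 at one end and O9 at the other and C5, C3 and C1 between them. At the O4 end, O4-C5 rises to a double bond, and C5, which keeps its chlorine, becomes the carbon of an acid chloride. C3-C5 drops to a single bond. C1-C3 rises to a double bond, and C1 ends as the carbonyl carbon of a ketene unit, with double bonds to C3 and to O9. C1-O9 is drawn double on both sides. Of the five ring bonds, two are lost and the other three remain between the same atoms with a new order. One molecule thus gives two in a single step, and what is left to settle is the height of its barrier.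

No structure was relaxed in a solvent: each number there rests on single points at the gas-phase geometries and is set against the gas phase; energies are electronic, at B3LYP-D3(BJ)/def2-SVP, the barrier counted from the minimum at the reactant end of the path; 0.5 kcal/mol or less counts as about the same. This loss of carbon monoxide from the ring has a barrier of 21.6 kcal/mol in the gas phase in the calculation. Acetonitrile raises the barrier by 1.6 kcal/mol in the conductor-like model and raises it by 2.4 kcal/mol in SMD. Toluene raises the barrier by 0.9 kcal/mol in the conductor-like model and raises it by 1.6 kcal/mol in SMD. In the conductor-like model the barrier comes out 0.7 kcal/mol higher in acetonitrile than in toluene. By charge is meant the IAO charge. The labelled atoms are the ring atoms C1, C3, C5, C8 and O4 and the carbonyl oxygens O2 and O9; at them O4-C8 and C8-C1 break, O4-C5 and C1-C3 rise to double bonds, C8-O2 rises to a triple bond, and C3-C5 drops to a single bond. At the transition state the labelled atoms bear about as much charge, signs aside, as at the reactant end of the path. Of every 100 steps computed alike whose labelled atoms bear about as much charge, signs aside, at the transition state, acetonitrile in the conductor-like model lowers the barrier in 51, leaves it about the same in 33 and raises it in 16: this step is one of the 16 with the higher barrier; in SMD acetonitrile raises this step's barrier.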